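Bonds to make in `[CH2:6]=[S+:2][O-:8].[CH:1]#[CH:9]>>[CH2:6]1[S:2][O:8][CH:9]=[CH:1]1`: C6-C1 and O8-C9; none breaks outright. As drawn, from left to right, this step is a 1,3-dipolar cycloaddition of a sulfine (a thiocarbonyl oxide) to an alkyne. On the left stands the sulfine, a chain of three heavy atoms: C6 is a methylene end, double-bonded to S2, and S2 is singly bonded to O8, with a formal plus on S2 and a formal minus on O8. Its partner is the bare alkyne, C1 and C9 joined by a triple bond, each carrying one hydrogen and nothing else. On the right stands one neutral molecule, a five-membered ring of C6, S2, O8, C9 and C1. C6 is a ring methylene between S2 and C1. C9 bears O8 and one hydrogen; C1 bears C6 and one hydrogen. C6-S2 drops to a single bond. C1-C9 drops to a double bond, the one double bond of the ring. The comparison is of electronic energies in the gas phase; one set of geometries, optimised at B3LYP-D3(BJ)/def2-SVP, serves both levels; a reaction energy is the difference between the separate, relaxed molecules of the two sides. This step's reaction energy is -63.3 kcal/mol at B3LYP/def2-SVP and -67.2 kcal/mol at B3LYP-D3(BJ)/def2-SVP; the shift is -3.9 kcal/mol. For this class (679 counted steps), the same change of level shifts the reaction energy by -8.7 kcal/mol in the median, by -10.6 kcal/mol to -6.5 kcal/mol in eight of ten; among those counted, this step lies over that span. For a further step in this class, take 8.7 kcal/mol off its reaction energy at B3LYP/def2-SVP to estimate the one at B3LYP-D3(BJ)/def2-SVP; 2.2 kcal/mol is the margin, that span's farthest reach from its median; it is the shift's spread that the margin measures: how near either level comes to the true value is another matter. On this step: -63.3 kcal/mol less 8.7 kcal/mol gives -72.0 kcal/mol, where B3LYP-D3(BJ)/def2-SVP gives -67.2 kcal/mol; the two values lie 4.8 kcal/mol apart, outside the margin. Oxidised sulfur needs a larger basis than def2-SVP. B3LYP-D3(BJ)/def2-SVP puts this step's reaction energy too low: on the same geometries ωB97M-V/def2-TZVP gives -53.2 kcal/mol.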